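`C[C:7](=[CH:6]/N)/[C:3](O)=[CH:9]\C`

Question: what does exchanging the hydroxy group on C3 for an amino group do to the barrier of this four-atom ring closure, and what do the two transition states look like?

The hydroxy member is `C[C:7](=[CH:6]/N)/[C:3](O)=[CH:9]\C` and closes to `C[C:7]1=[C:3](O)[CH:9](C)[CH:6]1N`; the amino member is `C[C:7](=[CH:6]/N)/[C:3](N)=[CH:9]\C` and closes to `C[C:7]1=[C:3](N)[CH:9](C)[CH:6]1N`. In both, the reacting atoms are the chain C6, C7, C3, C9. C6 bears an amino group and a hydrogen, C7 a methyl group, C9 a methyl group and a hydrogen. The varied group stands on C3, an inner carbon of the chain. C3 is directly joined to C9, one of the two ends that become linked. As drawn, C6-C9 forms. C3-C9 drops to a single bond, C7-C6 drops to a single bond, and C3-C7 rises to a double bond. The ring that closes has four atoms.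

From the structures alone, the forecaster reasoned that either group on C3 would push electron density toward C9. It pictured C9 as the nucleophilic end and expected C6, with its own amino group, to act as the electrophilic end. The forecaster judged the amino group to be the stronger donor of the two, so that it should feed C9 more and ease the new bond. It thought that the amino group might also hold the open chain together somewhat better, but expected the help to bond formation to outweigh that. The amino member was therefore expected to have the lower barrier.

A word on conventions comes before any energy: unless something else is named, an energy here is an electronic energy at ωB97M-V/def2-TZVP on geometries from B3LYP-D3(BJ)/def2-SVP in the gas phase, and a barrier is counted from the minimum at the reactant end of the path. For the effect of the exchange, the calculation gives that the barrier in electronic energy above the minimum at the reactant end of the path at ωB97M-V/def2-TZVP//B3LYP-D3(BJ)/def2-SVP in the gas phase of the hydroxy member and that of the amino member lie 0.1 kcal/mol apart, which counts as about the same. The blind forecast that the amino member would have the lower barrier does not hold: the barrier in electronic energy above the minimum at the reactant end of the path at ωB97M-V/def2-TZVP//B3LYP-D3(BJ)/def2-SVP in the gas phase for the amino member, 52.2 kcal/mol, and that for the hydroxy member, 52.1 kcal/mol, are about the same.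

Now the transition states. C6-C9 is the bond to ask about, with the varied group one atom away from it. According to the calculation, C6-C9 at the transition state of the amino member, 2.30 Å, and that bond at the transition state of the hydroxy member, 2.33 Å, are about the same. As for the place of the saddle point along the path, the transition state is central in both members. The geometry's own level can be asked as well: the calculation gives a barrier for the hydroxy member of 48.9 kcal/mol in electronic energy above the minimum at the reactant end of the path at B3LYP-D3(BJ)/def2-SVP in the gas phase. Beside it stands a barrier for the amino member of 48.8 kcal/mol in electronic energy above the minimum at the reactant end of the path at B3LYP-D3(BJ)/def2-SVP in the gas phase. As to where the step ends, the calculation finds that the reaction energy in electronic energy between the minima at the two ends of the path at ωB97M-V/def2-TZVP//B3LYP-D3(BJ)/def2-SVP in the gas phase for the hydroxy member, 7.5 kcal/mol, is higher than that for the amino member, 6.4 kcal/mol.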